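`C=C[C:9]12O[N:5]1[C:8](N)=[CH:4]2`

Question: what does exchanging the vinyl group on C9 for an acetyl group do to the barrier of the ring opening that breaks C9-N5?

Start with the structures as drawn. The vinyl member is `C=C[C:9]12O[N:5]1[C:8](N)=[CH:4]2` and the acetyl member is `CC(=O)[C:9]12O[N:5]1[C:8](N)=[CH:4]2`. In both, C9, N5 and an oxygen atom make up a three-membered ring. It shares its carbon-nitrogen edge with a four-membered ring made of C9, N5, C8 and C4. C8 carries an amino group, and C4 carries one hydrogen. The varied group stands directly on C9, an atom that gives up a bond. When C9-N5 breaks, what remains is a five-membered ring, drawn as `C=Cc1cc(N)no1` for the vinyl member and as `CC(=O)c1cc(N)no1` for the acetyl member.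

From the structures one would expect the electron pair of the stretching bond to drift toward nitrogen. The forecaster reasoned that the carbon atom would take on partial positive character in a developing orbital of p type. The forecaster expected the vinyl group to feed pi density into that orbital. It reasoned that the carbonyl of the acetyl group would pull density out and would stabilise the transition state less. The vinyl member was therefore expected to have the lower barrier. The forecaster thought that the opening of the cage and the making of the new ring would be common to both, so the gap should be small but real.

On conventions, energies are given in electronic energy at ωB97M-V/def2-TZVP//B3LYP-D3(BJ)/def2-SVP in the gas phase, unless something else is named, and a barrier is counted from the minimum at the reactant end of the path. As to which of the two barriers stands below the other, the blind forecast that the vinyl member would have the lower barrier holds: the barrier in electronic energy above the minimum at the reactant end of the path at ωB97M-V/def2-TZVP//B3LYP-D3(BJ)/def2-SVP in the gas phase for the acetyl member, 23.9 kcal/mol, is higher than that for the vinyl member, 18.6 kcal/mol. In the calculation, the barrier in electronic energy above the minimum at the reactant end of the path at ωB97M-V/def2-TZVP//B3LYP-D3(BJ)/def2-SVP in the gas phase of the acetyl member lies 5.3 kcal/mol above that of the vinyl member. The blind forecast of 1.5 kcal/mol for the gap by which the vinyl member would lie below the other, both barriers taken in electronic energy above the minimum at the reactant end of the path at ωB97M-V/def2-TZVP//B3LYP-D3(BJ)/def2-SVP in the gas phase, came out 3.8 kcal/mol too small.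

Now the transition states. For what follows, the bond orders are of Wiberg's kind, in the IAO basis and the charges are IAO charges, at B3LYP-D3(BJ)/def2-SVP. On the place of the saddle point along the path, the transition state is late in both members. For the breaking bond and its nitrogen end, the two members are about the same in the C9-N5 distance and the charge on N5, all at the transition state. At the carbon end, which bears the varied group, the charge on C9 at the transition state of the acetyl member, 0.37 e, is more negative than that at the transition state of the vinyl member, 0.40 e. Where the step ends, the reaction energy in electronic energy between the minima at the two ends of the path at ωB97M-V/def2-TZVP//B3LYP-D3(BJ)/def2-SVP in the gas phase for the vinyl member, -68.1 kcal/mol, is lower than that for the acetyl member, -66.9 kcal/mol. At the level of the geometries themselves the vinyl member has a 16.4 kcal/mol barrier in electronic energy above the minimum at the reactant end of the path at B3LYP-D3(BJ)/def2-SVP in the gas phase for the vinyl member. The optimised path of the other reaction shows a 21.6 kcal/mol barrier in electronic energy above the minimum at the reactant end of the path at B3LYP-D3(BJ)/def2-SVP in the gas phase for the acetyl member.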